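Note to self on a pair that differs in one group. As drawn, the benzyl member runs `CO[C:7](=[CH2:8])[O:6][CH2:2][C:3]#[C:9]Cc1ccccc1>>CO[C:7]([CH2:8][C:9](Cc1ccccc1)=[C:3]=[CH2:2])=[O:6]`. Reading along the chain: C7 bears a methoxy group, O6 and the methylene end C8; O6 is tied to C2, C2 to the alkyne carbon C3, and the other alkyne carbon, C9, bears the benzyl group. The methoxymethyl member, `COC[C:9]#[C:3][CH2:2][O:6][C:7](OC)=[CH2:8]`, has the same skeleton, with a methoxymethyl group on C9. The change sits on C9, an atom that gains a bond. C8-C9 forms, O6-C2 breaks, and the reacting atoms make a ring of six at the transition state. C7-O6 rises to a double bond, and so does C2-C3, while C7-C8 drops to a single bond and C3-C9 drops from a triple to a double bond. In the benzyl product, `[CH2:2]=[C:3]=[C:9]([CH2:8][C:7](=[O:6])OC)Cc1ccccc1`, C8 has an ester on one side and an allene on the other. In both members a methylene stands between C9 and what differs: a phenyl ring in one, a methoxy oxygen in the other.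

From the structures one would expect no direct conjugation of either group with C9. The forecaster reasoned that the breaking bond would leave C9 slightly electron poor. The forecaster thought that the oxygen of the methoxymethyl group would pull electron density from C9 and disfavour that transition state a little. The benzyl group should behave as a plain alkyl group with a polarizable ring. The forecaster concluded that the benzyl member would have the lower barrier, and it expected the methylene to keep the gap small.

What follows is electronic energy at ωB97M-V/def2-TZVP on geometries from B3LYP-D3(BJ)/def2-SVP in the gas phase, with each barrier counted from the minimum at the reactant end of the path, wherever nothing else is named. The blind forecast that the benzyl member would have the lower barrier does not hold: the barrier in electronic energy above the minimum at the reactant end of the path at ωB97M-V/def2-TZVP//B3LYP-D3(BJ)/def2-SVP in the gas phase for the methoxymethyl member, 20.2 kcal/mol, is lower than that for the benzyl member, 21.9 kcal/mol. On the size, the blind forecast of 1.2 kcal/mol for the gap by which the benzyl member would lie below the other, both barriers taken in electronic energy above the minimum at the reactant end of the path at ωB97M-V/def2-TZVP//B3LYP-D3(BJ)/def2-SVP in the gas phase, came out 2.9 kcal/mol too large. From one member to the other, the barrier in electronic energy above the minimum at the reactant end of the path at ωB97M-V/def2-TZVP//B3LYP-D3(BJ)/def2-SVP in the gas phase of the methoxymethyl member lies 1.7 kcal/mol below that of the benzyl member. A second set of barriers comes from the optimisation itself: the benzyl member has a barrier of 17.2 kcal/mol in electronic energy above the minimum at the reactant end of the path at B3LYP-D3(BJ)/def2-SVP in the gas phase for the benzyl member. The methoxymethyl member has a barrier of 15.6 kcal/mol in electronic energy above the minimum at the reactant end of the path at B3LYP-D3(BJ)/def2-SVP in the gas phase for the methoxymethyl member.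

Now the transition states. The group stands on C9, and the next bond to ask about is C8-C9. C8-C9 at the transition state of the benzyl member, 2.30 Å, is longer than that bond at the transition state of the methoxymethyl member, 2.21 Å. For the bonds, bond orders are Wiberg bond orders in the IAO basis, at B3LYP-D3(BJ)/def2-SVP. And how far has that bond come? The share of its change in bond order that C8-C9 has made at the transition state of the benzyl member, 28%, and that at the transition state of the methoxymethyl member, 31%, are about the same. Now O6-C2, the bond that breaks. O6-C2 at the transition state of the benzyl member, 1.75 Å, is longer than that bond at the transition state of the methoxymethyl member, 1.64 Å. In bond order, the share of its change in bond order that O6-C2 has made at the transition state of the benzyl member, 39%, is larger than that at the transition state of the methoxymethyl member, 29%. Across the pair, the transition state is early in both members. Inside the methoxymethyl member, at the transition state of the methoxymethyl member, C8-C9 and O6-C2 are about equally far along.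

Both paths end in an ester and an allene, and the reaction energy in electronic energy between the minima at the two ends of the path at ωB97M-V/def2-TZVP//B3LYP-D3(BJ)/def2-SVP in the gas phase for the methoxymethyl member, -43.2 kcal/mol, is lower than that for the benzyl member, -41.1 kcal/mol.

Does the O6-C2 distance at the transition state go along with the barrier here?

In this pair the lower barrier in electronic energy above the minimum at the reactant end of the path at ωB97M-V/def2-TZVP//B3LYP-D3(BJ)/def2-SVP in the gas phase goes with the shorter O6-C2 distance at the transition state.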